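`C[CH2:5][OH:8].FC(F)(F)[C:6](C1OCCO1)=[O:4]>>C[CH:5]=[O:8].FC(F)(F)[C@H:6](C1OCCO1)[OH:4]`

`C[CH2:5][OH:8].CC[C:6](C(F)(F)F)=[O:4]>>C[CH:5]=[O:8].CC[C@H:6](C(F)(F)F)[OH:4]`

The two reactions shown share their class: either one, taken from left to right as drawn, is an uncatalysed transfer of two hydrogens from an alcohol to a carbonyl group.

One group is changed between the two members: the 1,3-dioxolan-2-yl member carries on C6 a 1,3-dioxolan-2-yl group, a five-membered ring of three carbons and two oxygens bound through the carbon between the two oxygens, and the ethyl member carries an ethyl group on C6. On the left-hand side of each reaction stand ethanol, with H5 on C5 and H8 on O8, and a ketone whose carbonyl carbon C6 bears a trifluoromethyl group and the changed group. On the right-hand side of each stand acetaldehyde and a secondary alcohol with the same two groups on C6. The right-hand side has two bonds that the left-hand side lacks, H5-C6 and H8-O4. Two bonds of the left-hand side are gone, H5-C5 and O8-H8. C5-O8 rises to a double bond and C6-O4 drops to a single bond. The changed group sits on C6 on both sides, directly on an atom whose bonds change; ethanol and acetaldehyde carry no part of it.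

Reactants and products keep their gas-phase structures, and the solvent model is applied to these in a single-point calculation; lower means more negative or less positive, and a lower member is named only where the two differ by more than 1.0 kcal/mol; both reaction energies are defined alike: the difference between the separate, relaxed molecules of the two sides, with the left-hand side subtracted; the reaction energies compared are electronic ones, from the single level B3LYP-D3(BJ)/def2-SVP. The 1,3-dioxolan-2-yl member has a reaction energy of -12.5 kcal/mol in the gas phase, the ethyl member one of -5.0 kcal/mol, so that the 1,3-dioxolan-2-yl member lies 7.5 kcal/mol lower. For the reaction energy in a conductor-like polarizable continuum model of toluene the calculation returns -13.3 kcal/mol for the 1,3-dioxolan-2-yl member and -5.5 kcal/mol for the ethyl member; the 1,3-dioxolan-2-yl member's reaction energy is the lower of the two, by 7.8 kcal/mol. On paper, the ethyl member's reaction forwards and the 1,3-dioxolan-2-yl member's backwards add up to an exchange, whose energy is the ethyl member's reaction energy less the 1,3-dioxolan-2-yl member's. The shifts from the gas phase to the conductor-like model of toluene are -0.8 kcal/mol (the 1,3-dioxolan-2-yl member) and -0.5 kcal/mol (the ethyl member); the difference between the two changes by 0.3 kcal/mol, from +7.5 kcal/mol to +7.8 kcal/mol. Within the class (242 counted pairs from 215 reactions), the median shift of a reaction energy is 0.5 kcal/mol in size, the median change of a difference 0.3 kcal/mol; eight in ten differences change by 0.6 kcal/mol or less; 153 pairs can be ranked in the gas phase, and in the conductor-like model of toluene the ranking is unchanged in 146, reversed in none and lost, as too close, in 7; this pair was itself counted. In the case of one more pair from this class, no correction is applied: the difference in the gas phase is taken over in the conductor-like model of toluene, and eight times out of ten that misses by 0.6 kcal/mol or less; the ranking is kept in 146 of 153 ranked pairs; for a single reaction energy the median shift is 0.5 kcal/mol, above the difference's 0.3 kcal/mol yet under two times that; whether the continuum model is right in itself, these counts do not say. For this pair the rule is off by 0.3 kcal/mol, a miss within the 0.6 kcal/mol that covers eight pairs in ten; and the 1,3-dioxolan-2-yl member keeps the lower reaction energy from the gas phase to the conductor-like model of toluene.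

How often such an estimate holds was counted on some computed cases of the class; for further cases it may hold less often.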